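Follow the reaction of the sulfide `CCOC(=O)C[S:8]C` with the alkyl halide `C=C[CH2:6][Cl:4]` from the reactant end of its path to the product end, and state where the transition state lies, how high it stands and in what order the bonds change.

S8 is the sulfur of the sulfide. It bears a methyl group on one side and a methylene group on the other, and that methylene group leads on to the carbonyl carbon of an ethyl ester. The carbonyl carbon carries two oxygens, one by a double bond and one that links it to the ethyl group. C6 is the methylene carbon of the halide. It bears Cl4 and two hydrogens, and its remaining neighbour is the vinyl group, so the carbon-carbon double bond stands directly next to the reacting carbon.

The reaction as drawn is `CCOC(=O)C[S:8]C.C=C[CH2:6][Cl:4]>>C=C[CH2:6][S@@+:8](C)CC(=O)OCC.[Cl-:4]`. As drawn, from left to right, this step is a bimolecular alkylation of a sulfide by an alkyl halide to a sulfonium salt.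

Reading the two sides against each other, S8-C6 forms and C6-Cl4 breaks. C6 is the one atom that both of these bonds share. S8 has two carbon neighbours on the left of the arrow and three on the right, where it carries a formal positive charge. Cl4 has C6 as its one neighbour on the left and stands alone on the right, with a formal negative charge. The vinyl group, the methyl group and the ester group are drawn the same on both sides.

Barriers are counted from the complex of the two partners; unless something else is named they are given in electronic energy, in a conductor-like polarizable continuum model of acetonitrile, at B3LYP-D3(BJ)/ma-def2-SVP (with p functions on hydrogen); the geometries were optimised in that medium too. The bond orders are of Wiberg's kind, in the IAO basis and the charges are IAO charges.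

The atoms to watch are S8, C6 and Cl4. At 2% of the stretch of the path in which the bonds change the electronic energy at B3LYP-D3(BJ)/ma-def2-SVP (with p functions on hydrogen) in a conductor-like polarizable continuum model of acetonitrile is 3.3 kcal/mol above the complex of the two partners, with S8-C6 at 3.07 Å (bond order 0.03), C6-Cl4 at 1.96 Å (0.84).

Where on this stretch does the transition state lie? The transition state comes at 50% of the stretch of the path in which the bonds change.

How high does it stand? For this saddle point the calculation yields a 12.4 kcal/mol barrier in electronic energy above the complex of the two partners at B3LYP-D3(BJ)/ma-def2-SVP (with p functions on hydrogen) in a conductor-like polarizable continuum model of acetonitrile. Beside it stands a 23.0 kcal/mol barrier in electronic energy above the complex of the two partners at ωB97M-V/def2-TZVP//B3LYP-D3(BJ)/ma-def2-SVP (with p functions on hydrogen) in a conductor-like polarizable continuum model of acetonitrile.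

Which of the two bonds has come further at the saddle point? At the transition state, S8-C6 is less advanced than C6-Cl4.

Do the two bonds change together or one after the other? Along the path S8-C6 lags behind C6-Cl4. C6-Cl4 reaches half of its change at 36% of the stretch of the path in which the bonds change, and S8-C6 reaches half of its change at 63% of that stretch. The path runs in one stage.

Now S8, C6 and Cl4 once more. At 99% of the stretch of the path in which the bonds change the electronic energy at B3LYP-D3(BJ)/ma-def2-SVP (with p functions on hydrogen) in a conductor-like polarizable continuum model of acetonitrile is 2.4 kcal/mol above the complex of the two partners, with S8-C6 at 1.98 Å (bond order 0.84), C6-Cl4 at 3.08 Å (0.03).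

The point at 99% of that stretch is not the path's end: its energy stands 9.1 kcal/mol above the minimum at the product end of the path. The calculation gives a reaction energy in electronic energy between the minima at the two ends of the path at B3LYP-D3(BJ)/ma-def2-SVP (with p functions on hydrogen) in a conductor-like polarizable continuum model of acetonitrile that comes to -6.7 kcal/mol.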